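`C/[N:8]=[CH:7]/[CH:4]=[CH:1]\[O:2][C:3](=O)c1ccccc1Cl`

A methyl group on N8 and an ortho-chlorobenzoyl group on O2 stand at the two ends of the reactant in `C/[N:8]=[CH:7]/[CH:4]=[CH:1]\[O:2][C:3](=O)c1ccccc1Cl>>C[N:8](/[CH:7]=[CH:4]\[CH:1]=[O:2])[C:3](=O)c1ccccc1Cl`. The step drawn here, read from left to right, is a 1,5-shift of an acyl group from oxygen to nitrogen.

What is the molecule on the left? N8 is an imine nitrogen, with the methyl group on it and a double bond to C7. C7 bears one hydrogen and is joined by a single bond to C4. C4 and C1, each with one hydrogen, share a carbon-carbon double bond, and C1 holds O2 by a single bond. O2 is the enol oxygen of an ester. Its second bond goes to C3, the carbonyl carbon, and C3 carries the aryl ring, where chlorine sits on the ring carbon next to the one bonded to C3.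

What is the molecule on the right? It is an amide and an aldehyde at the two ends of one chain. N8 is the nitrogen of a tertiary amide, with the methyl group, C3 and C7 as its three neighbours. C1 is the aldehyde carbon, and O2 is its oxygen. C7 and C4 make up the alkene unit between the two ends.

Which bonds differ between the two sides? N8-C3 forms and O2-C3 breaks. Along the chain, N8-C7 drops to a single bond, C7-C4 rises to a double bond, C4-C1 drops to a single bond, and C1-O2 rises to a double bond.

Reaction energies are differences between the reactant and the product, each at its lowest located minimum; one set of geometries, optimised at B3LYP-D3(BJ)/def2-SVP, serves both levels; the comparison is of electronic energies in the gas phase. This step's reaction energy reads -5.3 kcal/mol at B3LYP/def2-SVP and -9.0 kcal/mol at B3LYP-D3(BJ)/def2-SVP; that is a shift of -3.7 kcal/mol. In this class, with 156 steps counted, the same change of level shifts the reaction energy by -2.9 kcal/mol in the median, by -5.6 kcal/mol to -1.0 kcal/mol in eight of ten; this step is among those counted and lies inside that span. For a further step of this class, the estimate of the reaction energy at B3LYP-D3(BJ)/def2-SVP is the value at B3LYP/def2-SVP less 2.9 kcal/mol; the margin is 2.7 kcal/mol (how far the span above reaches from its median); what the margin covers is the shift's spread among the counted steps, not the error of either level. For this step the rule yields -5.3 kcal/mol less 2.9 kcal/mol, that is -8.2 kcal/mol; the value computed at B3LYP-D3(BJ)/def2-SVP is -9.0 kcal/mol, 0.8 kcal/mol away, inside the margin.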